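The bonds to be made and the bonds to be reduced in order are read from the labelled reaction `N#C[C:7]#[N+:3][O-:9].COC(=O)[C:5](Br)=[CH2:6]>>COC(=O)[C@@:5]1(Br)[O:9][N:3]=[C:7](C#N)[CH2:6]1`. As drawn, from left to right, this step is a 1,3-dipolar cycloaddition of a nitrile oxide to an alkene. Two bonds form, C7-C6 and O9-C5, and no bond breaks outright. C6-C5 drops to a single bond from the double bond of the alkene. C7-N3 is drawn as a triple bond in the reactant and as a double bond in the product.

The nitrile oxide `N#C[C:7]#[N+:3][O-:9]` supplies the chain C7, N3, O9. In the drawn structure N3 carries a formal positive charge and O9 a formal negative charge. N3 and O9 bear no substituents. C7 bears a cyano group, which is its one substituent, and the triple bond of that group stands outside the list of changing bonds.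

The alkene `[CH2:6]=[C:5](Br)C(=O)OC` supplies C5 and C6, and its two ends differ. C5 carries a bromine atom and a methyl ester group, attached through the carbonyl carbon. C6 is a methylene end with two hydrogens and no other group. The labels pair the ends of the two partners in one way: C7, the carbon with the cyano group, takes C6, the methylene end, and O9 takes C5, the carbon with the bromine atom and the ester group.

At the transition state, the reacting atoms C5, C6, C7, N3 and O9 form a ring of five atoms. The product `COC(=O)[C@:5]1(Br)[CH2:6][C:7](C#N)=[N:3][O:9]1` has a five-membered ring that runs from C5 through O9, N3 and C7 to C6 and back to C5. Its formal charges are gone. In that ring C5 is bonded to O9, C6, the bromine atom and the ester carbon, and it is drawn as a stereocentre with one configuration. C6 remains a methylene group, now between C5 and C7. C7 keeps the cyano group and is doubly bonded to N3, while N3 is singly bonded to O9. Counted from the complex of the two partners, the energies are electronic, at B3LYP-D3(BJ)/def2-SVP in the gas phase; how far a bond has come is measured by the share made of its change in Wiberg bond order from end to end of the path. The barrier comes to 14.7 kcal/mol, the reaction energy to -33.3 kcal/mol. The saddle point in numbers: C7-C6 2.14 Å (bond order 0.32) and O9-C5 2.51 Å (bond order 0.15). There the two forming bonds have come 24% of their way on the mean; in its class, 1,461 steps computed alike, the median is 26% and eight of ten lie between 21% and 31%: this step lies inside that span. Cut in two at their median reaction energy, -34.6 kcal/mol, these steps part so: the more downhill half has its saddle points at a median of 24%, the other half at 29%: in this class the bonds have come less far at the saddle points of the more downhill steps; this step is of the less downhill half. Beside two other classes computed alike, from the most downhill on, each with its median reaction energy and the median of how far the bonds have come at its saddle points: this step's class, 1,461 steps: -34.6 kcal/mol, 26%; a retro-Diels-Alder loss of an alkene from a bicyclooctadiene to an arene, 43 steps: -10.3 kcal/mol, 50%; a Cope rearrangement, 509 steps: -2.0 kcal/mol, 49%. Eight of ten or more of the steps of this step's class keep within 5 points of its median; allow for as much on a next step of the class; less far the more downhill that next step is. For steps of this kind the more reliable ωB97M-V/def2-TZVP puts the reaction energy about 10 kcal/mol lower than B3LYP-D3(BJ)/def2-SVP does, which would make it about -43 kcal/mol for this step. At ωB97M-V/def2-TZVP the median reaction energy for this step's class would be about -45 kcal/mol in place of -34.6 kcal/mol.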